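Consider the fragmentation `C[C:2](=O)[NH:8][CH2:5]O>>[H]/[N:8]=[CH:5]\O.C[CH:2]=O`, in which the single reactant `CC(=O)NCO` gives the two products `[H]/N=C\O` and `CC=O`. For the convention of the answer: the level is B3LYP-D3/TZVP in the gas phase and the energies are given in electronic energy, unless something else is named; a barrier is counted from the reactant as the data set optimised it on its own. The energies are the RGD1 data set's own, at B3LYP-D3/TZVP; the set assigned the saddle point to this reaction with a trained classifier and reports no path followed from it at a DFT level; bond orders and charges are ours, at B3LYP-D3(BJ)/def2-SVP on the data set's geometries. How high is the barrier, and where does the transition state lie between the two sides?

The solution begins with the drawn structures. In the reactant, the nitrogen N8 is bonded to the carbonyl carbon C2 on one side and to C5 on the other, and C5 bears a hydroxyl group and the hydrogen H5. In the products, the former H5 stands on C2, which is now the carbonyl carbon of an aldehyde, and N8 is doubly bonded to C5. Two bonds are given up: C5-H5 breaks and N8-C2 breaks. One new bond, C2-H5, forms, and C5-N8 rises to a double bond. The atoms C2, H5, C5 and N8 are thus the reacting atoms, and at the saddle point they make a ring of four.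

What does that ring look like in the one picture available of it? The calculation gives 1.33 Å for C2-H5 and 1.60 Å for C5-H5 and 1.65 Å for N8-C2 at the transition state. Distances alone leave open how much bonding each contact holds, and for that a definition is needed: by bond order is meant the Wiberg bond order in the IAO basis, by charge the IAO charge, at B3LYP-D3(BJ)/def2-SVP on the data set's geometries. For the hydrogen between its two carbons, the calculation gives a C2-H5 bond order of 0.52 at the transition state and a C5-H5 bond order of 0.29. The two bonds at nitrogen come next, where it gives an N8-C2 bond order of 0.67 and a C5-N8 bond order of 1.24.

How far has each of the two breaking bonds come, as a share of its own change between reactant and product? According to the calculation, C5-H5 has made 69% of its change in bond order, and N8-C2 has made 44% of its change in bond order. Of these two breaking bonds, at the transition state, C5-H5 is further along than N8-C2. For the forming bond, C2-H5 has made 57% of its change in bond order at the transition state.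

Where, then, does the saddle point stand as a whole? The calculation finds that on average the three forming and breaking bonds stand at 57% of their change in bond order, and the saddle point is central.

What remains is the energy. For the forward direction the calculation gives an 82.9 kcal/mol barrier in electronic energy at B3LYP-D3/TZVP in the gas phase (above the reactant as the data set optimised it on its own). How do the two sides compare? The calculation gives a reaction energy of 30.4 kcal/mol in electronic energy at B3LYP-D3/TZVP in the gas phase (between the molecules of the two sides, each as the data set optimised it on its own). For the back reaction of the two products it gives a reverse barrier of 52.5 kcal/mol in electronic energy at B3LYP-D3/TZVP in the gas phase (above the separate products, each as the data set optimised it on its own).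

Answer: a barrier of 82.9 kcal/mol in electronic energy at B3LYP-D3/TZVP in the gas phase (above the reactant as the data set optimised it on its own); a central transition state.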